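Before any number, what can be read off the drawing? The reaction is `C[CH2:5][OH:9].FC(F)[C:7](c1ccc(Br)cc1)=[O:8]>>C[CH:5]=[O:9].FC(F)[C@@H:7](c1ccc(Br)cc1)[OH:8]`. Ethanol, `C[CH2:5][OH:9]`, has O9, H5 and a methyl group on C5, and H9 sits on O9. The ketone `[O:8]=[C:7](c1ccc(Br)cc1)C(F)F` has C7 double-bonded to O8, with a difluoromethyl group and a 4-bromophenyl ring as the other two neighbours of C7. H5 must pass from C5 to C7 and H9 from O9 to O8, so H5-C7 and H9-O8 form while H5-C5 and O9-H9 break. C5-O9 gains double-bond character, and C7-O8 drops to a single bond.

The second member alters one thing, the group on C7: its ketone is `[O:8]=[C:7](c1ccccc1Cl)C(F)F`, with a 2-chlorophenyl ring. The change therefore sits on an atom that gains a bond. In the 2-chlorophenyl ring the halogen stands on the ring atom next to the carbon bonded to C7; in the 4-bromophenyl ring it stands opposite that carbon.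

What should this do to the barrier? The forecaster reasoned that the para bromine would act on C7 only weakly, from a distance. It reasoned that the ortho chlorine would pull on C7 more directly. The forecaster expected that chlorine to twist the ring out of conjugation in the ketone, and it argued that C7 should then accept the hydride more readily. The forecaster concluded that the 2-chlorophenyl member would have the lower barrier, and it guessed a size for the gap.

The level is ωB97M-V/def2-TZVP//B3LYP-D3(BJ)/def2-SVP in the gas phase, the energies are given in electronic energy and a barrier is counted from the separated molecules, unless something else is named. The blind forecast that the 2-chlorophenyl member would have the lower barrier holds: the barrier in electronic energy above the separated molecules at ωB97M-V/def2-TZVP//B3LYP-D3(BJ)/def2-SVP in the gas phase for the 2-chlorophenyl member, 23.5 kcal/mol, is lower than that for the 4-bromophenyl member, 27.0 kcal/mol. On the size of the gap, the blind forecast of 1.5 kcal/mol for the gap by which the 2-chlorophenyl member would lie below the other, both barriers taken in electronic energy above the separated molecules at ωB97M-V/def2-TZVP//B3LYP-D3(BJ)/def2-SVP in the gas phase, came out 2.0 kcal/mol too small, which counts as a hit. In the calculation, the barrier in electronic energy above the separated molecules at ωB97M-V/def2-TZVP//B3LYP-D3(BJ)/def2-SVP in the gas phase of the 4-bromophenyl member lies 3.5 kcal/mol above that of the 2-chlorophenyl member.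

Two barriers leave the transition states unseen, and those need their own scrutiny. The bond orders are of Wiberg's kind, in the IAO basis and the charges are IAO charges, at B3LYP-D3(BJ)/def2-SVP.

The altered group stands on C7. The bond to ask about is H5-C7, then H5-C5, which hands over the same hydrogen: how far has each come in the 2-chlorophenyl member? At the transition state of the 2-chlorophenyl member, H5-C5 and H5-C7 are about equally far along. And the other hydrogen, H9, between O9 and O8? At the transition state of the 2-chlorophenyl member, H9-O8 and O9-H9 are about equally far along. What of the 4-bromophenyl member? There, H5-C7, H9-O8, H5-C5 and O9-H9 are about equally far along at the transition state of the 4-bromophenyl member.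

Do the two members part company in progress or in charge at this point? The two members are about the same in the share of its change in bond order that H5-C7 has made, the share of its change in bond order that H9-O8 has made, the share of its change in bond order that H5-C5 has made, the share of its change in bond order that O9-H9 has made, the charge on H5, the charge on C5, the charge on O9, the charge on H9, the charge on C7 and the charge on O8, all at the transition state. Where on the path does the saddle point stand? The transition state is central in both members.

Where does the step end? The reaction energy in electronic energy between the separate, relaxed molecules of the two sides at ωB97M-V/def2-TZVP//B3LYP-D3(BJ)/def2-SVP in the gas phase for the 2-chlorophenyl member, -7.3 kcal/mol, is lower than that for the 4-bromophenyl member, -2.8 kcal/mol.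

One check remains: does the order of the two barriers hang on the method? At the geometry's own level, the barrier in electronic energy above the separated molecules at B3LYP-D3(BJ)/def2-SVP in the gas phase for the 2-chlorophenyl member, 14.0 kcal/mol, is lower than that for the 4-bromophenyl member, 18.1 kcal/mol.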